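Start with what the drawing alone can tell. `CO[C:2](/[CH:1]=[CH:4]/COC[CH:3]=[CH2:6])=[CH2:9]>>CO[C:2]1=[CH:1][C@@H:4]2COC[C@@H:3]2[CH2:6][CH2:9]1` On the left, C2 carries a methoxy group and is double-bonded to the methylene end C9. C2 is joined by a single bond to C1, and C1 is double-bonded to C4. A methylene, the ether oxygen and a second methylene link C4 to C3, and C3 is double-bonded to the methylene end C6.

What has to change? C4-C3 forms and C9-C6 forms. C1-C2 rises to a double bond, while C4-C1, C2-C9 and C3-C6 each drop to a single bond. The product as drawn holds a six-membered carbon ring fused to a five-membered ring containing the oxygen.

As drawn, from left to right, this step is an intramolecular Diels-Alder reaction.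

A barrier is worth nothing to a careful reader until its level is named, so what must be known first is where the structures come from. The saddle point, which has a cis ring fusion, and the minima on both sides were optimised at B3LYP-D3(BJ)/def2-SVP. Every other level named here is a single point on those geometries. How high is the barrier at each level? How far does each number lie from the one at the geometry's own level, and in which direction? What does each level give for the reaction energy?

For the energies, the level is B3LYP-D3(BJ)/def2-SVP in the gas phase, the energies are given in electronic energy and a barrier is counted from the reactant at its lowest located minimum, unless something else is named. The starting figure is needed before any other: the calculation arrives at a barrier that comes to 24.0 kcal/mol above the reactant at its lowest located minimum, in electronic energy at B3LYP-D3(BJ)/def2-SVP in the gas phase. What does a single point on the same structures return? One answer is a barrier that comes to 28.5 kcal/mol above the reactant at its lowest located minimum, in electronic energy at B3LYP/6-31G(d)//B3LYP-D3(BJ)/def2-SVP in the gas phase. A second single point brings a barrier that comes to 26.4 kcal/mol above the reactant at its lowest located minimum, in electronic energy at B3LYP-D3(BJ)/def2-TZVP//B3LYP-D3(BJ)/def2-SVP in the gas phase. The two remaining levels share a functional and differ in basis set. The first of them yields a barrier that comes to 27.9 kcal/mol above the reactant at its lowest located minimum, in electronic energy at M06-2X/6-311+G(d,p)//B3LYP-D3(BJ)/def2-SVP in the gas phase. The second of them yields a barrier that comes to 28.9 kcal/mol above the reactant at its lowest located minimum, in electronic energy at M06-2X/def2-TZVP//B3LYP-D3(BJ)/def2-SVP in the gas phase.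

What, then, separates the two ends of the step? The starting figure here is a reaction energy of -37.0 kcal/mol between the reactant and the product, each at its lowest located minimum, in electronic energy at B3LYP-D3(BJ)/def2-SVP in the gas phase. The first single point gives a reaction energy of -33.5 kcal/mol between the reactant and the product, each at its lowest located minimum, in electronic energy at B3LYP/6-31G(d)//B3LYP-D3(BJ)/def2-SVP in the gas phase. The second brings a reaction energy of -31.0 kcal/mol between the reactant and the product, each at its lowest located minimum, in electronic energy at B3LYP-D3(BJ)/def2-TZVP//B3LYP-D3(BJ)/def2-SVP in the gas phase. The third yields a reaction energy of -38.0 kcal/mol between the reactant and the product, each at its lowest located minimum, in electronic energy at M06-2X/6-311+G(d,p)//B3LYP-D3(BJ)/def2-SVP in the gas phase. The fourth returns a reaction energy of -36.7 kcal/mol between the reactant and the product, each at its lowest located minimum, in electronic energy at M06-2X/def2-TZVP//B3LYP-D3(BJ)/def2-SVP in the gas phase.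

One question remains open: the size and direction of each shift in the barrier, taken in the same order of levels. Going from B3LYP-D3(BJ)/def2-SVP to B3LYP/6-31G(d)//B3LYP-D3(BJ)/def2-SVP, in electronic energy in the gas phase, raises the barrier, counted from the reactant at its lowest located minimum, by 4.5 kcal/mol. For the next level, going from B3LYP-D3(BJ)/def2-SVP to B3LYP-D3(BJ)/def2-TZVP//B3LYP-D3(BJ)/def2-SVP, in electronic energy in the gas phase, raises the barrier, counted from the reactant at its lowest located minimum, by 2.4 kcal/mol. What of the two levels that share a functional? Going from B3LYP-D3(BJ)/def2-SVP to M06-2X/6-311+G(d,p)//B3LYP-D3(BJ)/def2-SVP, in electronic energy in the gas phase, raises the barrier, counted from the reactant at its lowest located minimum, by 3.9 kcal/mol. For the final level, going from B3LYP-D3(BJ)/def2-SVP to M06-2X/def2-TZVP//B3LYP-D3(BJ)/def2-SVP, in electronic energy in the gas phase, raises the barrier, counted from the reactant at its lowest located minimum, by 4.9 kcal/mol.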